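Take the step as drawn, and look at what sits on the reacting atoms: `C[c:5]1[cH:1][cH:2]oc(=O)[cH:7]1.FC(F)(F)[C:4]#[CH:8]>>C[C:5]1=[CH:1][C@@H:2]2OC(=O)[C@H:7]1[CH:8]=[C:4]2C(F)(F)F`. As drawn, from left to right, this step is a Diels-Alder reaction of a 2-pyrone with an alkyne.

What do you find at those atoms? On the pyrone, C2 carries one hydrogen and is bonded to the ring oxygen. C7 also carries one hydrogen, and its neighbours are the carbonyl carbon and C5, the ring carbon with the methyl group. On the alkyne, C4 bears the trifluoromethyl group, and C8 is the terminal carbon with its hydrogen.

What are the two starting molecules? The pyrone is a ring of six atoms, one of them oxygen, and the alkyne is a small molecule with a carbon-carbon triple bond at its end.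

Which bonds are new on the product side? C7-C8 forms, and C2-C4 forms. Is any connection gone? None breaks; what you see instead is a change of bond type. C7-C5 drops to a single bond. C1-C2 drops to a single bond. C5-C1 rises to a double bond, and the triple bond C8-C4 becomes a double bond.

And the product? You now have a bicyclic lactone with C2 and C7 as its bridgeheads. Three bridges link them: C1 and C5, C8 and C4, and the oxygen and carbonyl carbon of the lactone.

The geometries come from B3LYP-D3(BJ)/def2-SVP and stay the same at both levels; by reaction energy is meant the difference between the separate, relaxed molecules of the two sides; the energies are electronic, in the gas phase. From B3LYP-D3(BJ)/def2-SVP to ωB97M-V/def2-TZVP this step's reaction energy goes from -44.6 kcal/mol to -46.0 kcal/mol: the reaction energy shifts by -1.4 kcal/mol. Over 389 counted steps of this class, the same change of level shifts the reaction energy by -2.1 kcal/mol in the median, by -3.2 kcal/mol to -1.2 kcal/mol in eight of ten; this step is among those counted and lies inside that span. As to a further step of the class, take 2.1 kcal/mol off the value at B3LYP-D3(BJ)/def2-SVP, and the result estimates its reaction energy at ωB97M-V/def2-TZVP; the margin is 1.1 kcal/mol, as far as that span reaches from the median; it is the shift's spread that the margin measures: how near either level comes to the true value is another matter. On this step: -44.6 kcal/mol less 2.1 kcal/mol gives -46.7 kcal/mol, where ωB97M-V/def2-TZVP gives -46.0 kcal/mol, a gap of 0.7 kcal/mol, inside the margin.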